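`Clc1ccc([CH:3]=[N+:8]=[N-:6])cc1.C[C:7]#[C:4]Br>>C[C:7]1=[C:4](Br)[N:6]=[N:8][C@H:3]1c1ccc(Cl)cc1`

`COC(=O)[CH:3]=[N+:8]=[N-:6].C[C:7]#[C:4]Br>>COC(=O)[C@@H:3]1[N:8]=[N:6][C:4](Br)=[C:7]1C`

The pair shown is made of two reactions of a single class: from left to right as drawn, a 1,3-dipolar cycloaddition of a diazo compound to an alkyne each time.

The single change: the group on C3 is a 4-chlorophenyl ring in the 4-chlorophenyl member and a methoxycarbonyl group in the methoxycarbonyl member. On the left-hand side of each stand two molecules. One is the diazo compound, a chain C3, N8, N6 with C3 double-bonded to N8, N8 double-bonded to N6, a positive formal charge on N8 and a negative one on N6; C3 also bears one hydrogen. The other is the alkyne, triple-bonded between C7 and C4, with a methyl group on C7 and bromine on C4. The right-hand side is one molecule, a five-membered ring running C3, C7, C4, N6, N8. Two bonds form, in both reactions alike: C3-C7 and N6-C4. C3-N8 drops to a single bond, C7-C4 is double on the right, and the formal charges on N8 and N6 are gone. The changed group sits directly on C3 on both sides, so it stands on an atom whose bonds change: the diazo carbon on the left, the ring carbon between N8 and C7 on the right. The chlorine of the 4-chlorophenyl group sits on the ring carbon para to the link to C3. The methoxycarbonyl group is joined to C3 through its carbonyl carbon.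

Reactants and products keep the structures optimised at B3LYP-D3(BJ)/def2-SVP, where their harmonic frequencies are computed as well; reaction energies are ranked with their signs, the more negative being the lower, and not ranked at 1.0 kcal/mol or less apart; only the kind of energy changes; level and medium stay B3LYP-D3(BJ)/def2-SVP and the gas phase; both reaction energies are defined alike: the difference between the separate, relaxed molecules of the two sides, with the left-hand side subtracted; zero-point correction means adding, for each molecule, the energy that its harmonic vibrations keep at absolute zero.

In electronic energy, -52.5 kcal/mol is computed as the reaction energy of the 4-chlorophenyl member, -48.8 kcal/mol as that of the methoxycarbonyl member: the 4-chlorophenyl member is lower in reaction energy by 3.7 kcal/mol.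

For the reaction energy in the zero-point-corrected energy the calculation returns -48.8 kcal/mol for the 4-chlorophenyl member and -45.2 kcal/mol for the methoxycarbonyl member; the difference comes to 3.6 kcal/mol, and the lower value belongs to the 4-chlorophenyl member.

Subtracting the 4-chlorophenyl member's reaction energy from the methoxycarbonyl member's gives the energy of a formal exchange: the methoxycarbonyl member's reaction forwards, the 4-chlorophenyl member's backwards.

As the kind of energy changes, the 4-chlorophenyl member's reaction energy shifts by +3.7 kcal/mol, the methoxycarbonyl member's by +3.6 kcal/mol; the difference reads +3.7 kcal/mol in electronic energy and +3.6 kcal/mol in the zero-point-corrected energy and so changes by 0.1 kcal/mol.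

From 315 reactions of this class 329 pairs were formed and counted: signs aside, the median is 4.7 kcal/mol for a reaction energy's shift and 0.2 kcal/mol for a difference's change, and 0.5 kcal/mol bounds the change in eight pairs out of ten; for the 261 pairs that can be ranked in electronic energy, the ranking in the zero-point-corrected energy is the same in 257, reversed in none and too close to call in 4; this pair is part of that count.

For a pair of the class that was not counted, carry the difference in electronic energy over unchanged; eight times out of ten the difference in the zero-point-corrected energy lies within 0.5 kcal/mol of that; in 257 of the 261 ranked pairs the lower member stays the same; for a single reaction energy the median shift is 4.7 kcal/mol, two times the difference's 0.2 kcal/mol or more; whether the harmonic treatment is right in itself, these counts do not say.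

The rule, applied to this pair, misses by 0.1 kcal/mol, within the 0.5 kcal/mol allowed; the ranking is the same both times: the 4-chlorophenyl member lies lower in electronic energy and in the zero-point-corrected energy.

How often such an estimate holds was counted on some computed cases of the class; for further cases it may hold less often.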